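In `CC[C:8](C)=[N+:1]=[N-:2]` the terminal carbon C8 bears one methyl and one ethyl group and is double-bonded to N1, and N1 in turn is joined to the terminal nitrogen N2, which carries no substituent. In the alkyne `CC(=O)OC[C:6]#[C:7]C` the carbons C6 and C7 share a triple bond: C7 bears a methyl group, and C6 bears an acetoxymethyl group, a methylene unit tied through oxygen to an acetyl group. The two ends of the diazo unit, C8 and N2, can meet the two alkyne carbons in two orientations, and each orientation closes a ring of five atoms with two new bonds.

Path 2 is drawn as `CC[C:8](C)=[N+:1]=[N-:2].CC(=O)OC[C:6]#[C:7]C>>CC[C@:8]1(C)[N:1]=[N:2][C:7](C)=[C:6]1COC(C)=O`. Here C8-C6 and N2-C7 form, and the acetoxymethyl group ends up on the ring carbon next to C8. Path 1 is drawn as `CC[C:8](C)=[N+:1]=[N-:2].CC(=O)OC[C:6]#[C:7]C>>CC[C@:8]1(C)[N:1]=[N:2][C:6](COC(C)=O)=[C:7]1C`. Here C8-C7 and N2-C6 form, and the methyl group of the alkyne ends up on the ring carbon next to C8, while the acetoxymethyl group stands on the ring carbon bound to N2. In both products C8-N1 drops to a single bond, C6-C7 is the carbon-carbon double bond of the ring, and C8 holds methyl, ethyl, N1 and one alkyne carbon as its four neighbours.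

The forecaster reasoned that the electron-rich C8 would prefer the alkyne carbon better able to accept electron density. The forecaster argued that the acetoxymethyl group would withdraw electron density through its oxygen and that this would stabilise negative character on C6 during attack of C8 at C7. The forecaster judged that the slim N2 should pair with the acetoxymethyl-bearing C6 and that the substituted C8 should pair with the methyl-bearing C7. The forecaster expected that path 1 would have the lower barrier.

Here the level is ωB97M-V/def2-TZVP//B3LYP-D3(BJ)/def2-SVP in the gas phase, energies are told in electronic energy and a barrier is measured from the separated molecules, save where something else is named. The blind forecast that path 1 would have the lower barrier does not hold: the barrier in electronic energy above the separated molecules at ωB97M-V/def2-TZVP//B3LYP-D3(BJ)/def2-SVP in the gas phase on path 2, 10.9 kcal/mol, and that on path 1, 11.2 kcal/mol, are about the same. The barrier in electronic energy above the separated molecules at ωB97M-V/def2-TZVP//B3LYP-D3(BJ)/def2-SVP in the gas phase of path 1 and that of path 2 lie 0.3 kcal/mol apart, which counts as about the same. In this comparison path 2 and path 1 lie too close to name a winner.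

The structures at the top of each path come next. By bond order is meant the Wiberg bond order in the IAO basis, by charge the IAO charge, at B3LYP-D3(BJ)/def2-SVP. The transition state is early in both paths, and the two paths are about the same in the mean share of their change in bond order that the two forming bonds have made, the charge on C8 and the charge on N2, all at the transition state. One difference lies in the synchronicity, and here the synchronicity at the transition state of path 1, 0.87, is smaller than that at the transition state of path 2, 0.93. A second lies in the charges on the two former alkyne carbons. Path 2 shows -0.13 e on C6 at the transition state of path 2 and -0.05 e on C7. Path 1 shows -0.07 e on C7 at the transition state of path 1 and -0.10 e on C6.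

The ring products of the two paths are `CC[C@]1(C)N=NC(C)=C1COC(C)=O` and `CC[C@]1(C)N=NC(COC(C)=O)=C1C`, isomers that differ in the places of the methyl and acetoxymethyl groups. For this pair, the reaction energy in electronic energy between the separate, relaxed molecules of the two sides at ωB97M-V/def2-TZVP//B3LYP-D3(BJ)/def2-SVP in the gas phase on path 2, -62.2 kcal/mol, is higher than that on path 1, -63.3 kcal/mol. The energies of the optimised geometries themselves supply a second pair of barriers: the barrier in electronic energy above the separated molecules at B3LYP-D3(BJ)/def2-SVP in the gas phase on path 2, 7.3 kcal/mol, and that on path 1, 8.1 kcal/mol, are about the same.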